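The first structure is `CCC(N)C(=O)O`, and with its labels it reads `C[CH2:2][CH:6](N)[C:1](O)=[O:3]`. A methyl group sits on C2. C2 is a methylene carbon, and one of its hydrogens is called H2 here. C2 is bonded to C6, and C6 bears the amino group and the carboxyl carbon C1. C1 is doubly bonded to O3 and holds a hydroxyl group. H2 and C1 are both neighbours of the C2 and C6 pair, one at each carbon. What does the opening step change here? In step 1 C1-H2 forms and C2-H2 and C6-C1 break.

What stands on the product side? Two molecules: `C/C=C\N` and `O=CO`. The four carbons of the reactant are divided three and one. The three-carbon molecule, `C/[CH:2]=[CH:6]\N`, holds the methyl group, C2, C6 and the amino group. In the drawings C6-C2 rises to a double bond, and C2 now has a single hydrogen. The one-carbon molecule, `O[CH:1]=[O:3]`, is formic acid. Its carbon C1 holds O3 and the hydroxyl group, and where C6 stood in the reactant it has the former H2.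

Which atoms take part at the saddle point, and what ring do they make? The reacting atoms form a ring of four atoms: C1, H2, C2 and C6.

How long are the three changing bonds in that ring? The optimised geometry has lengths of 1.20 Å for C1-H2 and 1.69 Å for C2-H2 and 1.69 Å for C6-C1 at the saddle point of step 1.

How much bonding do these distances stand for? A word on the measures is needed: the charges are IAO charges and the bond orders are of Wiberg's kind, in the IAO basis, at B3LYP-D3(BJ)/def2-SVP on the data set's geometries. The two bonds to H2 show a bond order of 0.66 for C1-H2 at the saddle point of step 1 and a bond order of 0.20 for C2-H2. The two carbon-carbon bonds of the ring show a bond order of 0.67 for C6-C1 and a bond order of 1.10 for C6-C2.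

How high is this saddle point? What is given here are electronic energies, without zero-point or thermal corrections, at B3LYP-D3/TZVP in the gas phase, and a barrier counts from the side before its step, each molecule optimised on its own. Bond orders and charges are ours, at B3LYP-D3(BJ)/def2-SVP on the RGD1 data set's geometries; the energies, at B3LYP-D3/TZVP, are the set's own; it tied each saddle point to its reaction by a trained classifier and reports no path followed from any of them at a DFT level. The calculation finds a barrier of 91.4 kcal/mol for step 1. Beside it stands a reaction energy of 27.7 kcal/mol for step 1. For the way back there is a reverse barrier of 63.7 kcal/mol for step 1.

What is a label worth when it is carried from one step into the next? Which of several like atoms carries a label into the next step is our convention, no finding; otherwise an atom keeps its label throughout.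

What does the second step change between `C/[CH:2]=[CH:6]\N` and `[O:3]=[CH:1]O`? On this side the two molecules share no bond. One has a carbon-carbon double bond between C2 and C6, the other a carbon-oxygen double bond between C1 and O3. In step 2 C6-C1 and C2-O3 form. In the drawings C6-C2 drops to a single bond, and C1-O3 drops to a single bond.

What molecule does that give? It is `CC1OC(O)C1N`, with labels `C[CH:2]1[O:3][CH:1](O)[CH:6]1N`. This is one molecule with a four-membered ring, made of three carbons and one oxygen. Its members are C2, O3, C1 and C6. C2 carries the methyl group and C6 the amino group. C1 carries the hydroxyl group and, by its label, the former H2. O3 is now a ring oxygen with two single bonds.

What ring do the reacting atoms make at the saddle point of the second step? Here too it is a ring of four atoms: C6, C1, O3 and C2.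

How long are the two new bonds there? Computed for them are lengths of 1.87 Å for C6-C1 and 2.08 Å for C2-O3 at the saddle point of step 2. The forming bonds carry a bond order of 0.52 for C6-C1 and a bond order of 0.29 for C2-O3. The remaining two ring bonds carry a bond order of 1.21 for C6-C2 and a bond order of 1.24 for C1-O3.

How high is the barrier of the second step? The result is a barrier of 53.3 kcal/mol for step 2. With it comes a reaction energy of 8.1 kcal/mol for step 2. The way back has a reverse barrier of 45.2 kcal/mol for step 2.

What differs between the first structure and the last, read by the labels? From the first structure to the last, by the labels: C1-H2 and C2-O3 are there at the end and were not at the start; C2-H2 was there at the start and is not at the end; C6-C1 breaks and forms again on the way.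

What does the profile look like when the two steps are laid end to end? No number here says that a molecule would take this road. Each step stands in the data set as an entry of its own, and we have laid them end to end: one entry's product side is the next entry's reactant side, and its energies in the two entries agree within 0.05 kcal/mol. On that footing, this chain ends 35.8 kcal/mol above the starting molecule. On the steps themselves: judged by electronic energy, step 1 is the slowest step of this chain: its barrier, 91.4 kcal/mol, is the largest, and it is also the largest rise to any later saddle point. As for the top, the saddle point of step 1, 91.4 kcal/mol above the starting molecule, is the highest point of this chain. For the second step's saddle point: step 2's barrier, 53.3 kcal/mol, is counted from the products of step 1, which lie 27.7 kcal/mol above the starting molecule: so the saddle point of step 2 lies 81.0 kcal/mol above the starting molecule.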